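The two reactants are `o1[cH:1][cH:6][cH:2][cH:5]1` and `COC(=O)[C:7](Br)=[CH2:9]`. In the first, a five-membered ring, C1 and C5 are the two carbons bonded to the ring oxygen, and C6 and C2 lie between them. In the second, C9 is an unsubstituted methylene end, while C7 carries both the bromine atom and the methyl ester group. The product `COC(=O)[C@:7]1(Br)[C@H:5]2O[C@H:1]([CH:6]=[CH:2]2)[CH2:9]1` shows what must happen. C1-C9 forms and C5-C7 forms, so a new carbon ring closes with the oxygen as a bridge across it. C1-C6 drops to a single bond, C2-C5 drops to a single bond, and C9-C7 drops to a single bond. C6-C2 rises to a double bond. The reacting atoms form a ring of six at the transition state, which is endo and has the ester carbonyl group s-cis to the reacting C9-C7 double bond.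

From the structures alone, the forecaster reasoned that the ester group pulls electron density from the alkene and makes it a readier partner. It reasoned that the bromine on the same carbon would add to this pull, so the climb should stay under that of a plain alkene. The forecaster thought that the five-membered ring would be a reluctant partner, since it would give up a stabilisation that the product should not return. On the energy of the reaction, the forecaster argued that the trade of two pi bonds for two sigma bonds should leave the adduct the more stable side. It expected this gain to be limited by the bridged skeleton and by the carbon that bears four non-hydrogen neighbours.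

The height of the saddle point needs a convention: barriers are counted from the separated molecules; unless something else is named they are given in electronic energy, in the gas phase, at ωB97M-V/def2-TZVP//B3LYP-D3(BJ)/def2-SVP. For this step the calculation gives a barrier in electronic energy above the separated molecules at ωB97M-V/def2-TZVP//B3LYP-D3(BJ)/def2-SVP in the gas phase that comes to 18.0 kcal/mol. On the height of the climb, the blind forecast of 20.0 kcal/mol for the barrier in electronic energy above the separated molecules at ωB97M-V/def2-TZVP//B3LYP-D3(BJ)/def2-SVP in the gas phase was 2.0 kcal/mol too high, which counts as a hit. The product side comes with a reaction energy in electronic energy between the separate, relaxed molecules of the two sides at ωB97M-V/def2-TZVP//B3LYP-D3(BJ)/def2-SVP in the gas phase that comes to -15.3 kcal/mol. The blind forecast of -14.0 kcal/mol for the reaction energy in electronic energy between the separate, relaxed molecules of the two sides at ωB97M-V/def2-TZVP//B3LYP-D3(BJ)/def2-SVP in the gas phase was 1.3 kcal/mol too high, which counts as a hit.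

The same saddle point carries other numbers once the level is changed on fixed geometries: the barrier in electronic energy above the separated molecules in the gas phase, always with the saddle point and the minima on both sides as optimised at B3LYP-D3(BJ)/def2-SVP, comes to 13.7 kcal/mol at B3LYP-D3(BJ)/def2-SVP, 12.4 kcal/mol at B3LYP-D3(BJ)/6-31G(d), 10.2 kcal/mol at PBE0-D3(BJ)/def2-SVP, 16.6 kcal/mol at ωB97X-D/def2-SVP and 18.0 kcal/mol at ωB97M-V/def2-TZVP. Each level can be referred to that of the geometry. With the other basis set, set against B3LYP-D3(BJ)/def2-SVP, B3LYP-D3(BJ)/6-31G(d)//B3LYP-D3(BJ)/def2-SVP lowers the barrier, counted from the separated molecules, by 1.3 kcal/mol, both in electronic energy in the gas phase. For the second functional, set against B3LYP-D3(BJ)/def2-SVP, PBE0-D3(BJ)/def2-SVP//B3LYP-D3(BJ)/def2-SVP lowers the barrier, counted from the separated molecules, by 3.5 kcal/mol, both in electronic energy in the gas phase. For the third, set against B3LYP-D3(BJ)/def2-SVP, ωB97X-D/def2-SVP//B3LYP-D3(BJ)/def2-SVP raises the barrier, counted from the separated molecules, by 2.9 kcal/mol, both in electronic energy in the gas phase.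

The medium comes next. In the first model of toluene, going from the gas phase to a conductor-like polarizable continuum model of toluene at B3LYP-D3(BJ)/def2-SVP, in electronic energy, moves the barrier, counted from the separated molecules, by 0.5 kcal/mol, which counts as about the same. In the second, going from the gas phase to the SMD (solvation model based on density) continuum model of toluene at B3LYP-D3(BJ)/def2-SVP, in electronic energy, moves the barrier, counted from the separated molecules, by 0.8 kcal/mol, which counts as about the same. For acetonitrile, going from the gas phase to the SMD (solvation model based on density) continuum model of acetonitrile at B3LYP-D3(BJ)/def2-SVP, in electronic energy, lowers the barrier, counted from the separated molecules, by 1.6 kcal/mol.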